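Two ketenes stand on the left of the arrow. One of them, `CO[CH:4]=[C:7]=O`, has a methoxy group and a hydrogen on C4, and C4 is double-bonded to C7, which carries the ketene oxygen. The other, `COC(C)=[C:9]=[O:6]`, has a methoxy group and a methyl group on the carbon next to C9, and C9 is double-bonded to O6, the oxygen of that ketene. Both C7 and C9 are central ketene carbons, with two double bonds each and no further group.

What must change to reach the right side of the arrow? C4-C9 forms and C7-O6 forms, so the two molecules join at two places. C4-C7 drops to a single bond, and C9-O6 drops to a single bond. The drawn product `CO/C(C)=C1/OC(=O)[C@@H]1OC` has a four-membered ring with one oxygen in it. The carbon with the methoxy and methyl groups stands outside that ring, double-bonded to it.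

The step drawn here, read from left to right, is a [2+2] cycloaddition of two ketenes to a 4-alkylidene beta-lactone (the diketene type).

Which of the two new bonds should come first? The forecaster reasoned that the methoxy group on C4 would push electron density into that carbon and make it the nucleophile, but it mistook the cause: C4 is nucleophilic because of the ketene's own polarisation, not because of the methoxy group. It reasoned that C7 and C9 would be the electrophilic carbons and that O6 would be the nucleophilic end of its ketene. C4 should therefore attack C9 first, with negative charge building on O6. O6 should then swing onto C7 and close the ring. The forecaster concluded that the carbon-carbon bond should stay clearly ahead of the carbon-oxygen bond.

How many stages should the path have? The forecaster thought that the ring closure would run downhill once the carbon-carbon bond stood. It concluded that the whole path should run in one stage through a single transition state.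

What should the climb cost, and where should its top lie? The forecaster reasoned that building the ring from two cumulene systems should cost a good deal. It expected the methoxy group on C4 to make the attack easier than for bare ketenes. It guessed a transition state at the centre of the path, with the carbon-carbon bond ahead and the carbon-oxygen bond still long.

Now to the path itself, which needs its conventions. Energies are given in electronic energy at B3LYP-D3(BJ)/def2-SVP in the gas phase, unless something else is named, and a barrier is counted from the complex of the two partners. By bond order is meant the Wiberg bond order in the IAO basis.

Where on the path does the transition state stand? The transition state lies at 30% of the stretch of the path in which the bonds change. On the position of this saddle point, the blind forecast that the transition state would be central does not hold: judged by how far the bond changes have come, the transition state is early.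

How high is it? In the calculation its height comes to a barrier of 10.3 kcal/mol in electronic energy above the complex of the two partners at B3LYP-D3(BJ)/def2-SVP in the gas phase. Beside it stands a barrier of 11.8 kcal/mol in electronic energy above the complex of the two partners at ωB97M-V/def2-TZVP//B3LYP-D3(BJ)/def2-SVP in the gas phase. The blind forecast of 24.0 kcal/mol for the barrier in electronic energy above the complex of the two partners at B3LYP-D3(BJ)/def2-SVP in the gas phase was 13.7 kcal/mol too high.

Do the two new bonds change together, or one after the other? The blind forecast that C4-C9 would change before C7-O6 along the path holds: along the path C4-C9 changes before C7-O6. The midpoints of the two changes give the spacing: C4-C9 reaches half of its change at 37% of the stretch of the path in which the bonds change, and C7-O6 reaches half of its change at 60% of that stretch.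

And the form of the path as a whole? The blind forecast that the path would run in one stage holds: the path has a single stage.

Beyond the transition state, the two new bonds are again the thing to look at: at 50% of the stretch of the path in which the bonds change the electronic energy at B3LYP-D3(BJ)/def2-SVP in the gas phase is 1.0 kcal/mol above the complex of the two partners, with C4-C9 at 1.71 Å (bond order 0.72), C7-O6 at 2.06 Å (0.37).

What do the same two bonds look like at the close of the stretch? At 99% of that stretch the energy is -28.0 kcal/mol, with C4-C9 at 1.53 Å (bond order 0.93), C7-O6 at 1.42 Å (0.93). At 99% of that stretch the path is not yet at its end: the energy there lies 13.6 kcal/mol above the minimum at the product end of the path. The step as a whole carries a -41.6 kcal/mol reaction energy in electronic energy between the minima at the two ends of the path at B3LYP-D3(BJ)/def2-SVP in the gas phase.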